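`CO[C:1](=[CH2:7])[CH-:2][N+:5]#[C:8]COC(C)=O`

This case is best read from the reactant as drawn, beginning with the groups around the atoms that take part. C1 carries a methoxy group, is doubly bonded to C7, a terminal methylene carbon with two hydrogens, and has C2 as its third neighbour. C2 holds one hydrogen and is drawn as an anionic carbon. Its other neighbour is N5, drawn as a cationic nitrogen and triply bonded to C8. C8 holds no hydrogen; its substituent is a methylene group linked through oxygen to an acetyl group, an ester side chain. Read along the chain from C7, the atoms run C1, C2, N5, C8.

The reaction as drawn is `CO[C:1](=[CH2:7])[CH-:2][N+:5]#[C:8]COC(C)=O>>CO[C:1]1=[CH:2][N:5]=[C:8](COC(C)=O)[CH2:7]1`. The step drawn here, read from left to right, is a 1,5-electrocyclisation of a C-vinyl nitrile ylide.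

The product as drawn holds a five-membered ring with one nitrogen atom in it. The one bond drawn as new is C8-C7. In the same step C1-C7 drops to a single bond and C2-C1 rises to a double bond. In the product N5 is doubly bonded to C8, the methoxy group stays on C1 and the ester side chain stays on C8. The drawing gives the connectivity and the bonds involved; the energy of the step and the position of its transition state are matters for the calculation.

The setting, unless another is named: electronic energy, B3LYP-D3(BJ)/def2-SVP, the gas phase, with a barrier measured from the minimum at the reactant end of the path. By bond order is meant the Wiberg bond order in the IAO basis. The path has a single stage.

The bond to look at along this path is C8-C7. In the calculation, once 25% of the stretch of the path in which the bonds change lies behind, the electronic energy at B3LYP-D3(BJ)/def2-SVP in the gas phase has come to 13.5 kcal/mol above the minimum at the reactant end of the path; C8-C7 measures 2.54 Å (bond order 0.22).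

Where does the transition state lie? The transition state is reached at 33% of the stretch of the path in which the bonds change.

How high is that saddle point? The computed climb comes out as a 13.9 kcal/mol barrier in electronic energy above the minimum at the reactant end of the path at B3LYP-D3(BJ)/def2-SVP in the gas phase, beside a 12.8 kcal/mol barrier in electronic energy above the minimum at the reactant end of the path at ωB97M-V/def2-TZVP//B3LYP-D3(BJ)/def2-SVP in the gas phase.

How far has the bond change come at that point? Judged by how far the bond change has come at the transition state, 25% (under 40% early, over 60% late), the transition state is early; the per cent of the stretch says where it lies on the way, which is another measure.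

C8 and C7 remain the atoms to watch. Then, on the computed path, once 49% of the stretch of the path in which the bonds change lies behind, the electronic energy at B3LYP-D3(BJ)/def2-SVP in the gas phase has come to 11.9 kcal/mol above the minimum at the reactant end of the path; C8-C7 measures 2.24 Å (bond order 0.47).

At 49% of that stretch the path is not yet at its end: the energy there lies 47.3 kcal/mol above the minimum at the product end of the path. The calculation gives a -35.4 kcal/mol reaction energy in electronic energy between the minima at the two ends of the path at B3LYP-D3(BJ)/def2-SVP in the gas phase.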